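How high is the barrier when one hydrogen moves from a carbon to an oxygen in this reaction? I write it down: `C(c1c(nc(Nc2c(nn([CH2:4]CC#N)c2)C)nc1)NC)(F)(F)F.O=C1[N:6](C(c2ccccc12)=O)[O:3]>>c1(nc(ncc1C(F)(F)F)Nc1c(C)nn([CH:4]CC#N)c1)NC.O=C1c2ccccc2C([N:6]1[OH:3])=O`. In kind, the step is a hydrogen atom transfer to the phthalimide N-oxyl radical.

Now I read the structures. C4-H4 breaks. H4-O3 forms. Those are the bonds I track.

I take the substrate next. It carries a five-membered ring with two adjacent nitrogens. C4 is bonded to one of those nitrogens. Its carbon neighbour is a methylene group that bears the cyano group. That ring also has a methyl group. An amine nitrogen links it to a second ring, which carries a trifluoromethyl group and a methylamino group. In the product, C4 keeps one hydrogen and carries the unpaired electron.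

Now the other partner. O3 is the radical oxygen of the phthalimide oxyl. It is bonded to N6, and N6 is flanked by two carbonyl groups.

My questions are fixed. How long are the two reacting bonds at the saddle point? Does the length of N6-O3 change, given that it is drawn single on both sides? What is the barrier? Where does the step finish?

I begin with two reference lengths. I anchor on C4-H4 at 1.09 Å at the reactant end. I also note H4-O3 measuring 0.98 Å at the product end of the path. The saddle point shows an H4-O3 separation of 1.21 Å and C4-H4 at 1.33 Å in the transition structure.

Now N6-O3. The computation shows an N6-O3 length of 1.25 Å at the path's reactant end and N6-O3 at 1.32 Å in the transition state. Then comes N6-O3 at 1.36 Å at the end of the path.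

The geometry is done, and I turn to the energies. For these, barriers are counted from the partners' complex, in gas-phase free energy (1 atm, 298 K, Grimme's treatment of low modes). Behind both geometries and energies stands OrbMol v2, a neural network potential. The potential aims to copy ωB97M-V with def2-TZVPD. Electronic energies were corrected by a small network trained on related steps at the potential's target DFT level.

Back to my opening question. The step faces a 21.8 kcal/mol barrier. One question remains: where does the step finish? The calculation finds a 12.0 kcal/mol reaction energy between the two end minima, where the products lie together as one complex. The start is one located arrangement of the partners, in one conformer, which need not be the lowest. The correction enters the electronic energy only, and the thermal terms are the potential's own.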